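Look at what sits on the reacting atoms in this reaction: `C/[N+:3]([CH2-:5])=[CH:9]/[C:8](C)=O.CO/[CH:4]=[CH:7]/C>>CO[C@@H:4]1[CH2:5][N:3](C)[C@@H:9]([C:8](C)=O)[C@H:7]1C`. As drawn, from left to right, this step is a 1,3-dipolar cycloaddition of an azomethine ylide to an alkene. Which groups do you find on the ylide, `C/[N+:3]([CH2-:5])=[CH:9]/[C:8](C)=O`? N3 carries a methyl group and a positive formal charge. It is bonded to C5, a methylene end with the negative formal charge, and it is double-bonded to C9. C9 bears one hydrogen and an acetyl group, whose carbonyl carbon is C8. And the alkene, `CO/[CH:4]=[CH:7]/C`? On its double bond C7-C4, you find a methoxy group and one hydrogen on C4, and a methyl group and one hydrogen on C7. Which bonds must change? Two bonds form: C9-C7 joins the acetyl-bearing carbon of the ylide to the methyl-bearing carbon of the alkene, and C5-C4 joins the methylene end to the methoxy-bearing carbon. C7-C4 drops to a single bond, and the carbon-nitrogen double bond of the ylide becomes a single bond as well. What is new in the product, `CO[C@@H:4]1[CH2:5][N:3](C)[C@@H:9]([C:8](C)=O)[C@H:7]1C`? It is a five-membered ring, a pyrrolidine, in which C4 bears the methoxy group, C5 two hydrogens, C7 the methyl group, C9 the acetyl group and N3 its methyl group, with no formal charge left. Both barriers count from the separated molecules, at B3LYP-D3(BJ)/def2-SVP, with geometries and harmonic frequencies of that level, as ideal gases at 298.15 K and 1 atm each; in this class two molecules meet at the saddle point. A free energy of activation holds more than the electronic barrier: the changes in zero-point energy and thermal enthalpy, and the entropy change times minus the temperature. On this step a correction of +13.8 kcal/mol links the electronic barrier, 5.0 kcal/mol, to the barrier in free energy, 18.8 kcal/mol. By itself the entropy term is +13.4 kcal/mol: two molecules that moved freely are one unit at the saddle point, and that motion is now vibration. Among 170 steps of this class the correction runs from +13.3 kcal/mol to +15.2 kcal/mol in four cases of five, with +14.3 kcal/mol as its median; the step told here lies inside that range. Once 14.3 kcal/mol was added, the electronic barrier came within the margin, 1.0 kcal/mol, of the barrier in free energy in at least four of five counted steps; estimate a further step likewise. This step's own sum, 19.3 kcal/mol, misses the computed 18.8 kcal/mol by 0.5 kcal/mol: inside the margin.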